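Before any numbers, look at what hangs on the reacting atoms. The nitrogen compound is `CC(=O)[N-:8]/[N+:5](C)=[N:3]/C`: three nitrogens in a row. N3 at one end carries a methyl group and is double-bonded to N5. N5 in the middle carries a methyl group and the formal positive charge. N8 at the other end carries an acetyl group and the formal negative charge. The alkyne is `CO[C:4]#[C:9]C`. C4 carries the methoxy group and C9 carries a methyl group.

Either end of the chain can meet either end of the triple bond, so two products can be drawn. Path 1 forms N3-C9 and N8-C4, as in `CC(=O)[N-:8]/[N+:5](C)=[N:3]/C.CO[C:4]#[C:9]C>>CO[C:4]1=[C:9](C)[N:3](C)[N:5](C)[N:8]1C(C)=O`. The acetyl nitrogen ends up bonded to the carbon with the methoxy group in `CO[C:4]1=[C:9](C)[N:3](C)[N:5](C)[N:8]1C(C)=O`. Path 2 forms N3-C4 and N8-C9, as in `CC(=O)[N-:8]/[N+:5](C)=[N:3]/C.CO[C:4]#[C:9]C>>CO[C:4]1=[C:9](C)[N:8](C(C)=O)[N:5](C)[N:3]1C`. Here the acetyl nitrogen ends up bonded to the carbon with the methyl group in `CO[C:4]1=[C:9](C)[N:8](C(C)=O)[N:5](C)[N:3]1C`. Each product has a five-membered ring, with the three nitrogens still in a row and the two alkyne carbons joined by a double bond. On both paths N3-N5 drops to a single bond.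

What would one expect from these drawings alone? The forecaster reasoned that the methoxy oxygen would feed the triple bond and make C9 the nucleophilic carbon. It reasoned that C4 could carry positive charge as a bond formed. The forecaster thought that N3 would act as the electrophilic end of the chain. The forecaster argued that N8 would hold negative charge well with the acetyl group on it. The forecaster expected that pairing the nucleophilic carbon with the electrophilic nitrogen would steer the reaction. Path 1 would make that pairing, and both ends of the charge separation would have support. Path 2 would invert it: C9 would attack the less electrophilic N8, and negative charge would have to build on N3 with no acceptor there. The forecaster expected that path 1 would have the lower barrier, and it guessed at the size of the gap.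

Unless something else is named, an energy here is an electronic energy at ωB97M-V/def2-TZVP on geometries from B3LYP-D3(BJ)/def2-SVP in the gas phase and a barrier is counted from the separated molecules. Take the two barriers. The blind forecast that path 1 would have the lower barrier holds: the barrier in electronic energy above the separated molecules at ωB97M-V/def2-TZVP//B3LYP-D3(BJ)/def2-SVP in the gas phase on path 2, 14.2 kcal/mol, is higher than that on path 1, 12.5 kcal/mol. Then the gap between them: the blind forecast of 3.0 kcal/mol for the gap by which path 1 would lie below the other, both barriers taken in electronic energy above the separated molecules at ωB97M-V/def2-TZVP//B3LYP-D3(BJ)/def2-SVP in the gas phase, came out 1.3 kcal/mol too large, which counts as a hit.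

Over the two paths, path 1 is favoured over path 2, of the paths computed, and the barrier in electronic energy above the separated molecules at ωB97M-V/def2-TZVP//B3LYP-D3(BJ)/def2-SVP in the gas phase of path 2 lies 1.7 kcal/mol above that of path 1.

Now go back to the structures at the two saddle points, where the reacting atoms form a ring of five atoms on each path. The charges are IAO charges and the bond orders are of Wiberg's kind, in the IAO basis, at B3LYP-D3(BJ)/def2-SVP. Path 1 brings N3 to C9 and N8 to C4, and N3-C9 at the transition state of path 1, 2.17 Å, is shorter than N8-C4, 2.32 Å. Path 2 brings N3 to C4 and N8 to C9, and N3-C4 at the transition state of path 2, 2.04 Å, is shorter than N8-C9, 2.29 Å. As for where these structures sit along the reaction, the transition state is early in both paths.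

Next come the nitrogen ends of the chain. The two paths are about the same in the charge on N3 and the charge on N8, all at the transition state. The alkyne carbons can be set out path by path. Path 1 shows C9 with a charge of -0.12 e at the transition state of path 1 and C4 with a charge of 0.14 e. Path 2 shows C4 with a charge of 0.13 e at the transition state of path 2 and C9 with a charge of -0.11 e.

The two ring products can be set side by side as well: the reaction energy in electronic energy between the separate, relaxed molecules of the two sides at ωB97M-V/def2-TZVP//B3LYP-D3(BJ)/def2-SVP in the gas phase on path 2, -69.1 kcal/mol, is higher than that on path 1, -71.8 kcal/mol. A second pair of barriers closes the comparison: the barrier in electronic energy above the separated molecules at B3LYP-D3(BJ)/def2-SVP in the gas phase on path 1, 5.1 kcal/mol, is lower than that on path 2, 8.1 kcal/mol.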